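In `C[C@:7]1(C2CCC2)[CH:2]=[CH:6][CH2:5][S:3]1(=O)=O>>C/[C:7](C1CCC1)=[CH:2]/[CH:6]=[CH2:5].O=[S:3]=O` two bonds have to break, C7-S3 and C5-S3. As drawn, from left to right, this step is a cheletropic loss of sulfur dioxide from a 3-sulfolene to a diene.

The left side is one molecule, a five-membered ring made up of S3, C7, C2, C6 and C5. S3 is the one atom in that ring that is not carbon, and it carries two oxygens, each drawn with a double bond. C7 bears a methyl group and a cyclobutyl ring, joined through one of its four carbons, and it is drawn as a stereocentre. C2 and C6 each carry one hydrogen, and C5 is a methylene carbon with two. The right side is two separate molecules. One is sulfur dioxide, made up of S3 and its two oxygens, with S3 now bonded to no carbon. The other is an open chain of four carbons, running from C7 through C2 and C6 to C5. On the way to this chain, C7-C2 rises to a double bond and C6-C5 rises to a double bond, while C2-C6 drops to a single bond. C7 is now an alkene carbon and no longer a stereocentre, and C5 has become a methylene end.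

Electronic energies in the gas phase are used throughout; a reaction energy is the difference between the separate, relaxed molecules of the two sides; one set of geometries, optimised at B3LYP-D3(BJ)/def2-SVP, serves both levels. At B3LYP-D3(BJ)/def2-SVP this step's reaction energy is 11.3 kcal/mol; at ωB97M-V/def2-TZVP it is 19.1 kcal/mol: the reaction energy shifts by +7.8 kcal/mol. Over 493 counted steps of this class, the shift has its median at +8.8 kcal/mol; +7.6 kcal/mol to +10.1 kcal/mol holds eight of ten; this step, one of those counted, lies inside that span. On a further step of the class, add 8.8 kcal/mol to its reaction energy at B3LYP-D3(BJ)/def2-SVP to estimate the one at ωB97M-V/def2-TZVP, usually to within 1.3 kcal/mol, as far as that span reaches from the median; what the margin covers is the shift's spread among the counted steps, not the error of either level. On this step: 11.3 kcal/mol plus 8.8 kcal/mol gives 20.1 kcal/mol; at ωB97M-V/def2-TZVP the calculation gives 19.1 kcal/mol; 1.0 kcal/mol apart, inside the margin.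

How often such an estimate holds was counted on some computed cases of the class; for further cases it may hold less often.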